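Two molecules enter this step, and the groups at their reacting atoms can be read from the drawing: `[BH3-:6][NH3+:8].FC(F)(F)[C:1](c1ccc(Br)cc1)=[O:5]>>[BH2:6][NH2:8].FC(F)(F)[C@H:1](c1ccc(Br)cc1)[OH:5]`. The step drawn here, read from left to right, is a transfer of two hydrogens from an amine borane to a carbonyl group. In the amine borane, boron B6 bears three hydrogens, H6 among them, and nitrogen N8 bears three, H8 among them; B6 and N8 are joined directly, with a formal negative charge drawn on B6 and a formal positive charge on N8. The carbonyl partner is a ketone. Its carbon C1 carries a trifluoromethyl group and a phenyl ring with a bromine para to C1, and its oxygen O5 is double-bonded to C1 and carries nothing else. H6 passes from B6 to C1: B6-H6 breaks and the new bond H6-C1 forms. H8 passes from N8 to O5: H8-N8 breaks and the new bond H8-O5 forms. The C1-O5 bond drops to a single bond. On the boron side the product is the aminoborane, with two hydrogens on B6 and two on N8, and both atoms drawn without formal charge. On the ketone side the product is an alcohol: C1 holds the trifluoromethyl group, the bromophenyl ring, the former H6 and the hydroxyl oxygen O5, four different substituents, and the drawing gives one configuration at this stereocentre. The structures are the gas-phase ones throughout, and a solvent model is laid on them in single-point calculations; barriers are heights above the separated molecules; every barrier here is an electronic energy at B3LYP-D3(BJ)/def2-SVP. In a conductor-like polarizable continuum model of acetonitrile this step's barrier is 4.3 kcal/mol; in the SMD (solvation model based on density) continuum model of acetonitrile it is 5.7 kcal/mol: a change of +1.4 kcal/mol. Among the steps counted for the class, 292 in all, the barrier shifts by a median of +1.4 kcal/mol, in eight of ten steps by +1.1 kcal/mol to +1.6 kcal/mol; this step belongs to those counted and lies within that span. When a further step of the class is taken up, the barrier in the conductor-like model of acetonitrile plus 1.4 kcal/mol serves as the estimate of the one in the SMD model of acetonitrile, plus or minus 0.3 kcal/mol, the farthest that the span runs from its median; the margin is as wide as the shift scatters in the class and says nothing of a model's accuracy. For the step at hand, 4.3 kcal/mol plus 1.4 kcal/mol gives 5.7 kcal/mol, the very value computed in the SMD model of acetonitrile, to the tenth; the barrier in the conductor-like model of acetonitrile, left as it is, lies 1.4 kcal/mol from the value computed in the SMD model of acetonitrile.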